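Reading `CC(C)(C)[N+:1](=[CH2:5])[O-:3].c1coc([C:4]#[CH:7])n1>>CC(C)(C)[N:1]1[CH2:5][C:4](c2ncco2)=[CH:7][O:3]1` from left to right, the ring of the saddle point holds five reacting atoms: N1, C5 and O3 from `[CH2:5]=[N+:1]([O-:3])C(C)(C)C`, and C4 and C7 from `[CH:7]#[C:4]c1ncco1`. As drawn, from left to right, this step is a 1,3-dipolar cycloaddition of a nitrone to an alkyne. In the nitrone, N1 carries the tert-butyl group and a formal positive charge; it is double-bonded to the methylene carbon C5 and single-bonded to O3, which bears the formal negative charge. In the alkyne, a triple bond joins C4, which carries a five-membered ring containing one oxygen and one nitrogen, to the terminal carbon C7, which carries one hydrogen. Two bonds form: C5-C4 joins the methylene carbon to the substituted alkyne carbon, and O3-C7 joins the oxygen to the terminal alkyne carbon. C5-N1 drops to a single bond, and C4-C7 drops to a double bond. The drawn product is a neutral five-membered ring of N1, C5, C4, C7 and O3, with the oxygen- and nitrogen-containing ring still on C4.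

The drawing names the bonds that change and carries no energy. How high is the barrier to this step, and how far does that number differ from level to level? What becomes of the reaction energy? The saddle point and the minima on both sides were optimised at B3LYP-D3(BJ)/def2-SVP in the gas phase, the geometry's own level, and each other level here is a single-point energy on those structures. As a convention for what comes next, unless the sentence names something else, read every energy as electronic energy at B3LYP-D3(BJ)/def2-SVP in the gas phase and every barrier as measured from the separated molecules.

The shifts come in three comparisons. The opening comparison keeps the basis set and changes the functional. Going from B3LYP-D3(BJ)/def2-SVP to B3LYP/def2-SVP//B3LYP-D3(BJ)/def2-SVP, in electronic energy in the gas phase, raises the barrier, counted from the separated molecules, by 7.5 kcal/mol. The second comparison keeps the functional and changes the basis set. Going from B3LYP-D3(BJ)/def2-SVP to B3LYP-D3(BJ)/def2-TZVP//B3LYP-D3(BJ)/def2-SVP, in electronic energy in the gas phase, raises the barrier, counted from the separated molecules, by 4.7 kcal/mol. The third changes the functional and the basis set at once. Going from B3LYP-D3(BJ)/def2-SVP to ωB97X-D/def2-TZVP//B3LYP-D3(BJ)/def2-SVP, in electronic energy in the gas phase, raises the barrier, counted from the separated molecules, by 6.7 kcal/mol.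

Now the barriers themselves, in the same order of levels, opening with the geometry's own. The step starts from a 2.8 kcal/mol barrier at B3LYP-D3(BJ)/def2-SVP in the gas phase, in electronic energy, above the separated molecules. Under the changed functional, the step has a 10.3 kcal/mol barrier at B3LYP/def2-SVP//B3LYP-D3(BJ)/def2-SVP in the gas phase, in electronic energy, above the separated molecules. Under the changed basis set, the calculation arrives at a 7.5 kcal/mol barrier at B3LYP-D3(BJ)/def2-TZVP//B3LYP-D3(BJ)/def2-SVP in the gas phase, in electronic energy, above the separated molecules. The remaining level yields a 9.5 kcal/mol barrier at ωB97X-D/def2-TZVP//B3LYP-D3(BJ)/def2-SVP in the gas phase, in electronic energy, above the separated molecules.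

The reaction energies compare the two ends of the step and come in the same order. The geometry's own level opens with a reaction energy of -56.4 kcal/mol at B3LYP-D3(BJ)/def2-SVP in the gas phase, in electronic energy, between the separate, relaxed molecules of the two sides. Next stands a reaction energy of -50.1 kcal/mol at B3LYP/def2-SVP//B3LYP-D3(BJ)/def2-SVP in the gas phase, in electronic energy, between the separate, relaxed molecules of the two sides. The third entry is a reaction energy of -49.4 kcal/mol at B3LYP-D3(BJ)/def2-TZVP//B3LYP-D3(BJ)/def2-SVP in the gas phase, in electronic energy, between the separate, relaxed molecules of the two sides. The series closes with a reaction energy of -55.1 kcal/mol at ωB97X-D/def2-TZVP//B3LYP-D3(BJ)/def2-SVP in the gas phase, in electronic energy, between the separate, relaxed molecules of the two sides.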